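`C/[N:5]=[N+:2](\C)[N-:7]C.C[Se][CH:1]=[CH2:9]`

Student: When these two molecules join into one ring, what actually happens along the way?

Tutor: Start with what has to be made: two new bonds, N5-C9 and N7-C1, in the reaction `C/[N:5]=[N+:2](\C)[N-:7]C.C[Se][CH:1]=[CH2:9]>>C[Se][C@H:1]1[N:7](C)[N:2](C)[N:5](C)[CH2:9]1`. No bond is cut through entirely in this drawing. C9-C1 drops to a single bond, and N5-N2 drops to a single bond. Let us read the partners one at a time. In `C/[N:5]=[N+:2](\C)[N-:7]C` the three nitrogens form a chain, N5, N2, N7, each carrying a methyl group; N2 has the formal positive charge and N7 the formal negative charge. In `C[Se][CH:1]=[CH2:9]` the carbon C1 carries the methylseleno group, and C9 is the methylene end. So each end of the nitrogen chain has a carbon to reach: N5 goes to C9 and N7 goes to C1. The drawn result `C[Se][C@H:1]1[N:7](C)[N:2](C)[N:5](C)[CH2:9]1` has a ring of five atoms. Going round it you meet C1, N7, N2, N5 and C9, and the methylseleno group stays on C1.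

The step drawn here, read from left to right, is a 1,3-dipolar cycloaddition of an azimine to an alkene.

The path we follow is the endo one, with the methylseleno group as the reference. The structures leave three things open: where the transition state lies, how high it stands, and how far N5-C9 and N7-C1 have come there. We need two conventions for the numbers. The level is B3LYP-D3(BJ)/def2-SVP in the gas phase and the energies are given in electronic energy, unless something else is named; a barrier is counted from the complex of the two partners. Charges are IAO charges and bond orders are Wiberg bond orders in the IAO basis.

Where on the path does the transition state lie? The transition state comes at 51% of the stretch of the path in which the bonds change. The path has a single stage.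

How high does the transition state stand? The calculation finds a barrier in electronic energy above the complex of the two partners at B3LYP-D3(BJ)/def2-SVP in the gas phase that comes to 21.3 kcal/mol. Beside it stands a barrier in electronic energy above the complex of the two partners at ωB97M-V/def2-TZVP//B3LYP-D3(BJ)/def2-SVP in the gas phase that comes to 24.1 kcal/mol.

How far have the two forming bonds come at the transition state? The two forming bonds have made 42% of their change in bond order at the transition state, on average: by that measure (under 40% early, over 60% late) it is central; where it lies on the way, in per cent of the stretch, is another measure.

Now look at N5-C9 and N7-C1 themselves. 50% into the stretch of the path in which the bonds change, the electronic energy at B3LYP-D3(BJ)/def2-SVP in the gas phase stands at 21.2 kcal/mol above the complex of the two partners; N5-C9 is 2.05 Å long (bond order 0.44), N7-C1 is 2.19 Å long (0.37).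

Stay with N5-C9 and N7-C1 on the other side of the barrier. 99% into that stretch the energy stands at -12.0 kcal/mol; N5-C9 is 1.52 Å long (bond order 0.96), N7-C1 is 1.61 Å long (0.92). The point at 99% of that stretch is not the path's end: its energy stands 9.1 kcal/mol above the minimum at the product end of the path. The step as a whole has a reaction energy of -21.1 kcal/mol in electronic energy between the minima at the two ends of the path at B3LYP-D3(BJ)/def2-SVP in the gas phase.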